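In `C[C:1]([CH3:3])=[CH:7]/[C:6](C)=[N:4]/c1ccccc1F>>C[C:1](=[CH2:3])/[CH:7]=[C:6](/C)[NH:4]c1ccccc1F`, N4 bears a phenyl ring with a fluorine ortho to the nitrogen, and its neighbour C6 bears a methyl group. C3 is one of two methyl carbons on C1, and H3 is one of the three hydrogens on C3. C7 carries a single hydrogen.

As drawn, from left to right, this step is a [1,5] sigmatropic shift of hydrogen from a methyl group, cis to the imine carbon and facing the lone pair of nitrogen, to the nitrogen of a 1-azadiene, giving a dienamine.

What is the molecule on the left? It is an azadiene: an imine whose carbon, C6, carries an alkene unit, and the far end of that alkene, C1, holds the two methyl groups. N4 has no hydrogen in this molecule.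

What is the molecule on the right? It is a dienamine, with N4 now an amine nitrogen bearing the former H3. Of the two methyl groups on C1, one remains, and C3 has become a methylene end with two hydrogens.

Which bonds to hydrogen change? H3-C3 breaks and H3-N4 forms. These are the only two bonds that are gained or lost outright in the drawing.

Which bonds of the chain change as drawn? C3-C1 rises to a double bond, and C7-C6 rises to a double bond. C1-C7 drops to a single bond, and C6-N4 drops to a single bond.

The level is B3LYP-D3(BJ)/def2-SVP in the gas phase, for geometries and harmonic frequencies too; the class is one in which one molecule becomes another; both reaction energies are differences between the reactant and the product, each at its lowest located minimum, product side less reactant side; free energies are for ideal gases at 298.15 K, each species at 1 atm; the entropy term of a correction is minus that temperature times the change of entropy, so a loss of entropy gives it a plus sign.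

This step has an electronic reaction energy of 4.0 kcal/mol; in free energy it stands at 5.0 kcal/mol: a correction of +1.0 kcal/mol.

+0.1 kcal/mol is the entropy term by itself: with the count of molecules unchanged, translation carries over and rotation nearly so; beside the entropy term stands +0.9 kcal/mol of zero-point energy and thermal enthalpy.

Over 17,607 computed steps of every class in which one molecule becomes another (up to 26 non-hydrogen atoms), the corrections have their median at +0.1 kcal/mol; -1.6 kcal/mol to +3.1 kcal/mol holds four in five; where no class is known, the rule by the count of molecules adds nothing to the electronic reaction energy; keep a margin of 3.0 kcal/mol.

The 193 steps counted for this class have their median correction at +1.1 kcal/mol, and four in five of the corrections lie between +0.3 kcal/mol and +1.9 kcal/mol; this step lies inside that range.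

For a further step of the class: add 1.1 kcal/mol to its electronic reaction energy to obtain the one in free energy; margin 0.8 kcal/mol, that range's farthest reach from its median, which covers at least four in five of the counted steps; the margins told here describe the correction's spread, not the reaction energy's accuracy; a class whose margin is over half of its median (0.8 kcal/mol on 1.1 kcal/mol) settles the correction's sign in four cases of five and leaves its size between +0.3 kcal/mol and +1.9 kcal/mol: the sign carries over, the amount does not.

On this step the rule by the count of molecules adds nothing: 4.0 kcal/mol against 5.0 kcal/mol computed, 1.0 kcal/mol apart, inside the count's margin of 3.0 kcal/mol.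

The class's rule yields 4.0 kcal/mol plus 1.1 kcal/mol, that is 5.1 kcal/mol, and leaves 0.1 kcal/mol to the computed 5.0 kcal/mol: inside the class's margin of 0.8 kcal/mol; here the class's rule comes nearer.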